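I begin with the groups on the reacting atoms in `F/[CH:8]=[CH:5]/CCC/[CH:6]=[CH:4]/[C:1](Cl)=[CH2:3]>>F[C@@H:8]1[CH2:3][C:1](Cl)=[CH:4][C@H:6]2CCC[C@H:5]21`. Chlorine sits on C1. Fluorine sits on C8. C3 is a bare methylene end. Three methylene groups tie C5 to C6. Two bonds form: C3-C8 and C6-C5. C1-C4 rises to a double bond. C3-C1 drops to a single bond. C4-C6 drops to a single bond. C8-C5 drops to a single bond. The product holds a six-membered ring fused to a five-membered ring. I commit to that reading.

The step drawn here, read from left to right, is an intramolecular Diels-Alder reaction.

The ring fusion at the saddle point is cis.

From these structures one would expect no strong push and pull from the fluorine and the chlorine. The forecaster reasoned that the short tether would add some cost at the saddle point. It reasoned that the extended reactant chain would have to fold at a further cost. The chlorine was thought to be a mild activator at best. The forecaster concluded that the barrier should lie somewhat above a plain intermolecular hydrocarbon case. The forecaster reasoned that turning two pi bonds into two sigma bonds should be strongly downhill. It expected fluorine on a saturated carbon to add a bit to that. It expected the fused five-membered ring and the cis junction to take some back.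

Now I need numbers. Unless the sentence names something else, read every energy as electronic energy at ωB97M-V/def2-TZVP on geometries from B3LYP-D3(BJ)/def2-SVP in the gas phase and every barrier as measured from the reactant at its lowest located minimum.

The calculation gives a barrier of 29.8 kcal/mol in electronic energy above the reactant at its lowest located minimum at ωB97M-V/def2-TZVP//B3LYP-D3(BJ)/def2-SVP in the gas phase. The blind forecast of 28.0 kcal/mol for the barrier in electronic energy above the reactant at its lowest located minimum at ωB97M-V/def2-TZVP//B3LYP-D3(BJ)/def2-SVP in the gas phase proved 1.8 kcal/mol too low, which counts as a hit.

I move on to the next kind of energy and find a barrier of 30.1 kcal/mol in electronic energy with zero-point energy above the reactant at its lowest located minimum at ωB97M-V/def2-TZVP//B3LYP-D3(BJ)/def2-SVP in the gas phase.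

The enthalpy of activation is the heat content of the saddle point minus that of the reactant, with zero-point and thermal motion included. For this step I read a barrier of 28.9 kcal/mol in enthalpy above the reactant at its lowest located minimum at ωB97M-V/def2-TZVP//B3LYP-D3(BJ)/def2-SVP in the gas phase.

Next I take a barrier of 33.1 kcal/mol in free energy (harmonic, 1 atm) above the reactant at its lowest located minimum at ωB97M-V/def2-TZVP//B3LYP-D3(BJ)/def2-SVP in the gas phase. Going from electronic energy to free energy (harmonic, 1 atm) at B3LYP-D3(BJ)/def2-SVP in the gas phase raises the barrier, counted from the reactant at its lowest located minimum, by 3.3 kcal/mol. The low modes get their own treatment in a barrier of 31.9 kcal/mol in free energy (low modes after Grimme, 1 atm) above the reactant at its lowest located minimum at ωB97M-V/def2-TZVP//B3LYP-D3(BJ)/def2-SVP in the gas phase.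

The standard state is the remaining thing to vary. I find a barrier of 33.1 kcal/mol in free energy (harmonic, 1 M) above the reactant at its lowest located minimum at ωB97M-V/def2-TZVP//B3LYP-D3(BJ)/def2-SVP in the gas phase. Beside it stands a barrier of 31.9 kcal/mol in free energy (low modes after Grimme, 1 M) above the reactant at its lowest located minimum at ωB97M-V/def2-TZVP//B3LYP-D3(BJ)/def2-SVP in the gas phase.

Where does the count start? So far it starts from the reactant at its lowest located minimum. The end of the path offers a starting point of its own, and there I get a barrier of 27.4 kcal/mol in electronic energy above the minimum at the reactant end of the path at ωB97M-V/def2-TZVP//B3LYP-D3(BJ)/def2-SVP in the gas phase.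

Now the destination. I find a -40.3 kcal/mol reaction energy in electronic energy between the minima at the two ends of the path at B3LYP-D3(BJ)/def2-SVP in the gas phase. I also get a -44.2 kcal/mol reaction energy in electronic energy between the minima at the two ends of the path at ωB97M-V/def2-TZVP//B3LYP-D3(BJ)/def2-SVP in the gas phase. I settle on a -41.8 kcal/mol reaction energy in electronic energy between the reactant and the product, each at its lowest located minimum at ωB97M-V/def2-TZVP//B3LYP-D3(BJ)/def2-SVP in the gas phase. The blind forecast of -38.0 kcal/mol for the reaction energy in electronic energy between the reactant and the product, each at its lowest located minimum at ωB97M-V/def2-TZVP//B3LYP-D3(BJ)/def2-SVP in the gas phase proved 3.8 kcal/mol too high.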